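`O=c1n(cc(C(Nc2ccc(Oc3c[c:7]([NH:3][C:1]([N:5]4[CH2:4]C(N5CCCC5)[CH2:6]4)=[O:2])ncn3)cc2)=O)c(=O)n1-c1ccc(cc1)F)C(C)C`

I begin with the rings. A pyrimidinedione carries an isopropyl group and a fluorophenyl ring on its nitrogens. An amide links it to a benzene ring, and an ether oxygen links that benzene ring to a pyrimidine. At C7 the pyrimidine holds N3, which leads through C1 to N5 of an azetidine, and a pyrrolidine hangs on the azetidine carbon across from N5.

`O=c1n(cc(C(Nc2ccc(Oc3c[c:7]([NH:3][C:1]([N:5]4[CH2:4]C(N5CCCC5)[CH2:6]4)=[O:2])ncn3)cc2)=O)c(=O)n1-c1ccc(cc1)F)C(C)C`

I look for what moves. It is C1-N5. The motion is a turn around the bond from carbon to nitrogen of a urea. The drawing makes C6 and C4 equivalent: the two ends differ only in how the rest is folded.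

The forecaster saw C4 and C6 as near-equivalent ring carbons and, with the pyrrolidine far from the axis, took the start and the end to be almost equal in energy. The forecaster reckoned the barrier came mainly from losing the donation of the N5 lone pair into the carbonyl, a donation that a urea shares between both nitrogens. Yet N3 gave much of its lone pair to the electron-poor pyrimidine, which left the carbonyl hungrier for N5 and pushed the barrier above that of a plain urea. Against this, the strain of the azetidine favoured a somewhat pyramidal N5, which cheapened the twist, and its pinned-back carbons offered little clash to relieve. At the saddle point the forecaster pictured N5 clearly pyramidal, its lone pair perpendicular to the pi system, with C1-N5 losing double-bond character and stretching while C1-N3 tightened a little.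

Now I open the calculation. The neural network potential OrbMol v2 yielded the coordinates and energies. The side of O2 is held by C6 at the start and by C4 at the end. The dihedral angle O2-C1-N5-C4 is about 145° at the start, 51° at the transition state and about -20° at the end. The dihedral angle O2-C1-N5-C6 is about 20° at the start, -51° in the transition state and about -145° at the end. The potential was trained to match ωB97M-V/def2-TZVPD. At the transition state C6 and C4 straddle the carbonyl plane and lean toward O2. Barriers count from the first minimum, in gas-phase electronic energy, except where stated. I find a saddle point 8.9 kcal/mol above the start in electronic energy, and I set beside it a barrier of 9.9 kcal/mol in free energy at 298 K, Grimme's treatment of low modes. One initial conformer underlies the barrier. For the barrier in electronic energy the forecast came to 11.5 kcal/mol, 2.6 kcal/mol too high. The end minus the start comes to 0.0 kcal/mol in electronic energy, and the two count as level. In free energy at 298 K the end lies at 0.0 kcal/mol against the start.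

I turn to the bonds. C1-N5 is 1.37 Å at the start, 1.43 Å at the saddle point and 1.37 Å at the end. For the axis at the transition state the guess was 1.45 Å, 0.02 Å too long. At the start C1-N3 is 1.39 Å, at the saddle point 1.37 Å, at the end 1.39 Å. At the start C1-O2 is 1.22 Å, at the saddle point 1.21 Å, at the end 1.22 Å. The angle sum at N5 goes from 344° at the start to about 320° at the saddle point and to 344° at the end. The tilt about N3-C1, counted from flat, keeps the value about 0° from start to end. Only one of the two paths over the top was followed.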